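Trust nothing that cannot be read off the drawing. The reaction as drawn is `C[C:8]#[N+:4][N-:1]c1ccccc1.COC[C:9]#[N:7]>>COC[c:9]1[n:1](-c2ccccc2)[n:4][c:8](C)[n:7]1`. Start on the left, with the chain of three atoms C8, N4 and N1. C8 carries a methyl group and is drawn triple-bonded to N4. N4 bears the formal positive charge. N1 bears the formal negative charge and carries a phenyl ring. In the other molecule, C9 carries a methoxymethyl group and is drawn triple-bonded to N7, and N7 carries no group at all. So each end of the chain has a group of its own, and the cyano group has one, on its carbon.

On the right stands a five-membered ring with three nitrogen atoms and two carbon atoms. In it the phenyl ring stays on N1, the methyl group on C8 and the methoxymethyl group on C9. N7 now sits between C8 and C9, and N1 is bonded to C9. Two new bonds close that ring: C8-N7 and N1-C9. C8-N4 and N7-C9 are drawn triple on the left and stand inside the ring on the right. As drawn, from left to right, this step is a 1,3-dipolar cycloaddition of a nitrile imine to a cyano group.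

A sceptic wants the terms of every number pinned down. The level is B3LYP-D3(BJ)/def2-SVP in the gas phase, the energies are given in electronic energy and a barrier is counted from the complex of the two partners, unless something else is named. The bond orders are of Wiberg's kind, in the IAO basis.

Take the four atoms that must pair up, C8 with N7 and N1 with C9. What separates each pair at the opening of the stretch in which the bonds change? Once 1% of the stretch of the path in which the bonds change lies behind, the electronic energy at B3LYP-D3(BJ)/def2-SVP in the gas phase has come to 7.6 kcal/mol above the complex of the two partners; C8-N7 measures 2.48 Å (bond order 0.06), N1-C9 measures 2.54 Å (0.07).

Where on that stretch does the transition state lie? The transition state comes at 27% of the stretch of the path in which the bonds change. How far have C8-N7 and N1-C9 come by then, taken as a pair? The two forming bonds have made 18% of their change in bond order at the transition state, on average: by that measure (under 40% early, over 60% late) it is early; where it lies on the way, in per cent of the stretch, is another measure.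

How high does that transition state stand? The calculation gives an 11.0 kcal/mol barrier in electronic energy above the complex of the two partners at B3LYP-D3(BJ)/def2-SVP in the gas phase. Beside it stands a 12.6 kcal/mol barrier in electronic energy above the complex of the two partners at ωB97M-V/def2-TZVP//B3LYP-D3(BJ)/def2-SVP in the gas phase. The path runs in one stage.

Back to C8 and N7, and to N1 and C9: what do these atoms show at the midpoint of the stretch? Once 50% of the stretch of the path in which the bonds change lies behind, the electronic energy at B3LYP-D3(BJ)/def2-SVP in the gas phase has come to 2.5 kcal/mol above the complex of the two partners; C8-N7 measures 1.77 Å (bond order 0.67), N1-C9 measures 2.09 Å (0.45). The path goes on beyond the point at 50% of that stretch: the energy there is still 71.6 kcal/mol above the minimum at the product end of the path. The step carries a -69.1 kcal/mol reaction energy in electronic energy between the minima at the two ends of the path at B3LYP-D3(BJ)/def2-SVP in the gas phase.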